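`FC(F)(F)c1cccc(/[CH:4]=[CH:6]/[CH2:1][B:8]2OCCO2)c1`

Two bonds concern you here: B8-C4 has to be made and B8-C1 has to be broken in the reaction `FC(F)(F)c1cccc(/[CH:4]=[CH:6]/[CH2:1][B:8]2OCCO2)c1>>FC(F)(F)c1cccc([C@@H:4]([CH:6]=[CH2:1])[B:8]2OCCO2)c1`. As drawn, from left to right, this step is a 1,3-borotropic shift of an allylboron compound.

What is the reactant? You have a benzene ring with two substituents in a meta relation: a trifluoromethyl group and a three-carbon chain that is attached through C4. C4 carries one hydrogen and is joined by a double bond to C6, and that double bond is drawn trans. C6 carries one hydrogen and a single bond to C1. C1 is a methylene carbon bonded to B8.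

And what does B8 carry? It carries two oxygens, which belong to a five-membered ring of boron, two oxygens and two methylene carbons. Of that ring, B8 alone bears a label among the reacting atoms, and the ring stands intact on both sides of the arrow.

Where are C1 and C4 in the chain? They are its two ends, with C6 between them, so boron leaves one end and arrives at the other. What happens to the carbon-carbon bonds in between? C1-C6 rises to a double bond, and C6-C4 drops to a single bond.

What is new in the product? C4 now bears B8, its hydrogen, the benzene ring and C6, which makes four different groups, and it is drawn as a stereocentre of one configuration. C1 is now the methylene end of a vinyl group.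

Counted from the reactant at its lowest located minimum: electronic energies, gas phase, geometries from B3LYP-D3(BJ)/def2-SVP throughout. This step's barrier is 44.4 kcal/mol at B3LYP/def2-SVP and 41.9 kcal/mol at B3LYP-D3(BJ)/def2-SVP: it moves by -2.5 kcal/mol. For that change the class's median is -2.5 kcal/mol over 47 steps computed alike; eight of ten lie between -3.0 kcal/mol and -1.5 kcal/mol; this step lies inside that span. Add the class's median to a barrier at B3LYP/def2-SVP: in eight of ten or more of these steps the sum lay within 1.0 kcal/mol of the barrier at B3LYP-D3(BJ)/def2-SVP; on a next step of the class allow for as much. Tried on this step: 41.9 kcal/mol expected, 41.9 kcal/mol found at B3LYP-D3(BJ)/def2-SVP: off by 0.0 kcal/mol, inside the allowance.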